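I begin with the drawing: `COC(=O)[c:4]1o[cH:8][cH:1][cH:7]1.c1coc(C[CH:6]=[O:2])n1>>COC(=O)[C@:4]12O[C@H:8]([CH:1]=[CH:7]1)[C@@H:6](Cc1ncco1)[O:2]2`. C4 is a ring carbon of the first five-membered ring. It carries the ester group and is bonded to the ring oxygen. C8 is the other ring carbon next to that oxygen, and it carries only hydrogen. C6 is the aldehyde carbon of the second molecule and O2 is its oxygen. C6 also carries a methylene group, which joins it to a second five-membered ring holding nitrogen and oxygen.

Now I commit to the bonds. C8-C6 forms. C4-O2 forms. C6-O2 drops to a single bond. C8-C1 and C7-C4 each drop to a single bond, and C1-C7 rises to a double bond. At the transition state the reacting atoms form a ring of six atoms, and the shape is exo.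

As drawn, from left to right, this step is a hetero-Diels-Alder reaction of a diene with a heterodienophile.

I have four questions. How high is the barrier? From where is it counted? What do other levels give on the same structures? Where does the step lead?

I need a convention before any energy. The level is ωB97M-V/def2-TZVP//B3LYP-D3(BJ)/def2-SVP in the gas phase, the energies are given in electronic energy and a barrier is counted from the separated molecules, unless something else is named. For the two molecules apart, the calculation finds a barrier that comes to 24.3 kcal/mol in electronic energy above the separated molecules at ωB97M-V/def2-TZVP//B3LYP-D3(BJ)/def2-SVP in the gas phase.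

That is one zero. The two partners also form a complex, and I take that minimum as a second starting point. The count from there gives a barrier that comes to 32.3 kcal/mol in electronic energy above the complex of the two partners at ωB97M-V/def2-TZVP//B3LYP-D3(BJ)/def2-SVP in the gas phase.

Next I want the gap between the two zeros as a number of its own. Counted from the complex of the two partners the barrier in electronic energy at B3LYP-D3(BJ)/def2-SVP in the gas phase is 11.6 kcal/mol higher than counted from the separated molecules. One caution: in a basis of this size each partner borrows the other's basis functions once the two are close, which lowers the complex and the transition state by a few kcal/mol against the separated molecules (basis-set superposition).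

Now I keep the structures and change only the method. One set of structures, the saddle point and the minima on both sides as optimised at B3LYP-D3(BJ)/def2-SVP, gives a barrier in electronic energy above the separated molecules in the gas phase of 22.7 kcal/mol at B3LYP-D3(BJ)/def2-SVP, 24.6 kcal/mol at M06-2X/6-311+G(d,p), 26.3 kcal/mol at M06-2X/def2-TZVP, 22.0 kcal/mol at PBE0-D3(BJ)/def2-TZVP and 24.3 kcal/mol at ωB97M-V/def2-TZVP.

I take the shifts one by one. Going from B3LYP-D3(BJ)/def2-SVP to M06-2X/6-311+G(d,p)//B3LYP-D3(BJ)/def2-SVP, in electronic energy in the gas phase, raises the barrier, counted from the separated molecules, by 1.9 kcal/mol. Then, going from B3LYP-D3(BJ)/def2-SVP to M06-2X/def2-TZVP//B3LYP-D3(BJ)/def2-SVP, in electronic energy in the gas phase, raises the barrier, counted from the separated molecules, by 3.6 kcal/mol. In the same way, going from B3LYP-D3(BJ)/def2-SVP to PBE0-D3(BJ)/def2-TZVP//B3LYP-D3(BJ)/def2-SVP, in electronic energy in the gas phase, moves the barrier, counted from the separated molecules, by 0.7 kcal/mol: the two values count as about the same.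

That leaves the end of the path. The step shows a 10.8 kcal/mol reaction energy in electronic energy between the minima at the two ends of the path at ωB97M-V/def2-TZVP//B3LYP-D3(BJ)/def2-SVP in the gas phase. I also note a 20.2 kcal/mol reaction energy in electronic energy between the minima at the two ends of the path at B3LYP-D3(BJ)/def2-SVP in the gas phase.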